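The forecaster in this case saw the structures, the bonds that change, the level of theory and the medium, and it saw no number from the calculation. The reaction in front of it was `O=[N+]([O-])c1ccc([C:1]2=[CH:8][C@@:7]3(Cl)[C:9](=O)[O:3][C@@H:5]2[CH:10]=[CH:2]3)cc1>>O=[C:9]=[O:3].O=[N+]([O-])c1ccc(-[c:1]2[cH:5][cH:10][cH:2][c:7](Cl)[cH:8]2)cc1`. The step drawn here, read from left to right, is a retro-Diels-Alder loss of carbon dioxide from the bicyclic adduct of a 2-pyrone and an alkyne.

The reactant holds a six-membered carbon ring made of C1, C8, C7, C2, C10 and C5. A two-atom bridge spans this ring from C7 to C5: the carbonyl carbon C9 is bonded to C7, and the ester oxygen O3 joins C9 to C5. C7 bears the chlorine atom and C1 bears the nitrophenyl group, while C5, C8, C10 and C2 each bear one hydrogen. The ring bonds C8-C1 and C2-C10 are drawn double. Two bonds break, C7-C9 and C5-O3. The bridge leaves as carbon dioxide, and the six-membered ring remains as a benzene ring with chlorine on C7 and the nitrophenyl group on C1.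

The forecaster reasoned that a new benzene ring and a very stable small molecule would give a large driving force. It concluded that the transition state should therefore be early. The forecaster assumed that the bonds would still have to stretch before any gain from the new ring was felt. The two breaking bonds were expected to differ. The forecaster argued that the chlorine on C7 and the conjugation at that carbon would favour weakening there. The forecaster pictured the ester oxygen still holding on, and it expected C7-C9 to be stretched more than C5-O3 at the transition state. On the barrier, the forecaster thought that the forming ring would pull the system forward, and that the nitrophenyl group at C1 would lower the barrier slightly. The forecaster concluded with one figure for the barrier, one length for each breaking bond and an early position for the transition state.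

The height of the climb comes next. Unless something else is named, an energy here is an electronic energy at ωB97M-V/def2-TZVP on geometries from B3LYP-D3(BJ)/def2-SVP in the gas phase, and a barrier is counted from the reactant at its lowest located minimum. The calculation gives a barrier in electronic energy above the reactant at its lowest located minimum at ωB97M-V/def2-TZVP//B3LYP-D3(BJ)/def2-SVP in the gas phase that comes to 19.4 kcal/mol. The blind forecast of 28.0 kcal/mol for the barrier in electronic energy above the reactant at its lowest located minimum at ωB97M-V/def2-TZVP//B3LYP-D3(BJ)/def2-SVP in the gas phase was 8.6 kcal/mol too high. Across the whole step the computed result is a reaction energy in electronic energy between the separate, relaxed molecules of the two sides at ωB97M-V/def2-TZVP//B3LYP-D3(BJ)/def2-SVP in the gas phase that comes to -48.2 kcal/mol.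

How long are the two breaking bonds at the saddle point? The optimised structures show a C7-C9 distance of 1.57 Å at the reactant end of the path and a C7-C9 distance of 1.84 Å at the transition state. The forecast of 2.20 Å for C7-C9 was 0.36 Å too long. At the other bridgehead the corresponding pair is a C5-O3 distance of 1.46 Å at the reactant end of the path and a C5-O3 distance of 1.86 Å at the transition state. The forecast of 1.92 Å for C5-O3 was 0.06 Å too long, which counts as a hit. The forecast that C7-C9 would be stretched more than C5-O3 does not hold: C5-O3 has lengthened more.

What has happened to the bonding in the rest of the molecule at that point? By bond order is meant the Wiberg bond order in the IAO basis, by charge the IAO charge, at B3LYP-D3(BJ)/def2-SVP. The bridge carbon has C9 with a charge of 0.51 e at the reactant end of the path and C9 with a charge of 0.52 e at the transition state. Its ester oxygen has O3 with a charge of -0.33 e at the reactant end of the path and O3 with a charge of -0.37 e at the transition state. In the calculation, the two breaking bonds appear as C7-C9 with a bond order of 0.56 and C5-O3 with a bond order of 0.49. Within the leaving carbon dioxide stands O3-C9 with a bond order of 1.40. Around the six-membered ring come C2-C10 with a bond order of 1.71 and C8-C1 with a bond order of 1.63. At C7 the ring has C7-C2 with a bond order of 1.10 and C7-C8 with a bond order of 1.11. At C5 it has C10-C5 with a bond order of 1.16 and C5-C1 with a bond order of 1.11.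

There remains the position of the saddle point along the path. C7-C9 stands at 36% of its change in bond order, and C5-O3 stands at 45% of its change in bond order. On average the two breaking bonds stand at 40% of their change in bond order. Along the path the bonds change in one stage. The blind forecast that the transition state would be early does not hold: this is a central transition state.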